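In `C[Si](C)(C)O/[CH:4]=[CH:2]/[CH2:7][O:5][CH:9]=[CH2:8]>>C[Si](C)(C)O[C@@H:4]([CH2:8][CH:9]=[O:5])[CH:2]=[CH2:7]` one bond has to be made and one has to be broken: C8-C4 forms and O5-C7 breaks. Read the reactant from one end. C4 carries the trimethylsilyloxy group and is joined by a double bond to C2. C2 is bonded to the methylene carbon C7, C7 to the oxygen O5, and O5 to C9, which holds a double bond to the terminal carbon C8. These six atoms make up an open chain with a double bond at each end. The chain ends C4 and C8 are the atoms that become bonded, and O5-C7 is the central bond of the chain. The remaining bonds of the chain must adjust. C9-O5 rises to a double bond, and C9 becomes an aldehyde carbon. C8-C9 drops to a single bond, and C8 becomes a methylene carbon between C4 and the aldehyde carbon. In the other part of the chain, C7-C2 rises to a double bond, giving a terminal vinyl group, and C2-C4 drops to a single bond. C4 becomes a saturated stereocentre carrying hydrogen, the trimethylsilyloxy group, C2 and C8. No bond within the trimethylsilyloxy group changes. The reaction is written as one step, and all six bond changes belong to it. At its transition state the reacting atoms form a ring of six atoms, a chair. That ring belongs to the saddle point alone, as both drawn structures are acyclic. What does this reorganisation cost in energy?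

Each number in a solvent rests on single points at the gas-phase geometries, in electronic energy at B3LYP-D3(BJ)/def2-SVP, and is set against the gas phase; the barrier is counted from the minimum at the reactant end of the path; up to 0.5 kcal/mol counts as about the same. The calculation finds a barrier of 25.6 kcal/mol in the gas phase for this step. For acetonitrile, the conductor-like model lowers the barrier by 1.8 kcal/mol; SMD lowers it by 1.7 kcal/mol. The step has a single oxygen among its reacting atoms, O5. For toluene, the conductor-like model lowers the barrier by 0.9 kcal/mol; SMD lowers it by 1.1 kcal/mol. Of the two solvents in the conductor-like model, acetonitrile gives the lower barrier, by 0.9 kcal/mol. The reactant holds O5 in two single bonds, to C7 and C9, whereas the aldehyde group of the product holds O5 in a double bond to C9. The charges are IAO charges. The labelled atoms are the carbons C2, C4, C7, C8 and C9 and the oxygen O5; at them C8-C4 forms, O5-C7 breaks, C9-O5 and C7-C2 rise to double bonds, and C8-C9 and C2-C4 drop to single bonds. At the transition state the labelled atoms bear 0.30 e more charge, signs aside, than at the reactant end of the path. In every 100 steps computed alike whose labelled atoms bear over 0.10 e more charge, signs aside, at the transition state, acetonitrile in the conductor-like model lowers the barrier in 71, raises it in 9 and leaves it about the same in 20: this step belongs to the 71 with the lower barrier; in SMD acetonitrile lowers this step's barrier.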